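Student: In `Fc1ccccc1[CH2:7][C:5][Cl:3]>>Fc1ccccc1/[CH:7]=[CH:5]\[Cl:3]`, which bonds have to be made and broken, and between which named atoms?

Tutor: H7-C5 has to form and H7-C7 has to break. As drawn, from left to right, this step is a 1,2-shift of hydrogen in a singlet carbene.

Take the reactant on the left. Its ring is a benzene ring of six carbons with two substituents on neighbouring ring carbons: a fluorine on one and C7 on the other. C7 is a methylene carbon, with four neighbours: the ring, H7, a second hydrogen and C5. C5 is the carbene carbon. As drawn it has two neighbours, C7 and Cl3, and it bears no hydrogen. The molecule is neutral, and no atom in it carries a formal charge.

Now read the arrow at the reacting atoms. H7 is bonded to C7 on the left and to C5 on the right. The second hydrogen on C7 carries no label and remains on C7. The link between the two carbons changes as well: C7-C5 is a single bond on the left and rises to a double bond on the right. Cl3 is bonded to C5 on both sides of the arrow. The ring and its fluorine are also the same on both sides, with C7 on the same ring carbon.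

The product is an alkene, and what is new in it is the H7-C5 bond and the double bond C7-C5. C7 now bears the ring and one hydrogen; C5 bears Cl3 and the former H7. As drawn, the ring and Cl3 stand cis across the double bond.

B3LYP-D3(BJ)/def2-SVP for energies, geometries and harmonic frequencies alike, an ideal gas at 298.15 K and 1 atm; in this class one molecule passes through the saddle point, and barriers count from the reactant at its lowest located minimum. From electronic to Gibbs free energy a barrier adds three changes: zero-point energy, thermal enthalpy, and entropy times minus the temperature. 11.2 kcal/mol in electronic energy, 10.0 kcal/mol in free energy: a correction of -1.2 kcal/mol. 117 reactions counted for the class: a median correction of -1.6 kcal/mol, four in five between -2.6 kcal/mol and -0.8 kcal/mol; here it lies inside that range. Among these reactions a correction of -1.6 kcal/mol brought the electronic barrier to the one in free energy, within a margin of 1.0 kcal/mol, in at least four cases in five. What the median correction gives here, 9.6 kcal/mol, misses the computed 10.0 kcal/mol by 0.4 kcal/mol: inside the margin.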